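How far along its path does the saddle point of this step lie, and where does that place it among the steps of its class?

The groups at the reacting atoms can be read straight from the drawing of the step, `O=[C:3]=[CH:9]Cl.O=[C:5]=[CH:2]Cl>>O=[C:3]1[C@H:9](Cl)[C:5](=O)[C@@H:2]1Cl`. On the left stand two molecules of one and the same structure, `O=C=CCl`. In the one, C9 carries a chlorine and a hydrogen, and its neighbour C3 carries the oxygen of a carbonyl group. In the other, C2 carries a chlorine and a hydrogen, and its neighbour C5 carries the oxygen of a carbonyl group. C3 and C5 each stand between that oxygen and a carbon, with a double bond to either side. On the right stands `O=C1[C@H](Cl)C(=O)[C@@H]1Cl`, with labels `O=[C:3]1[C@H:9](Cl)[C:5](=O)[C@@H:2]1Cl`: a ring of four carbons in the order C3, C9, C5, C2, with an oxygen on C3 and on C5 and a chlorine on C9 and on C2.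

The step drawn here, read from left to right, is a [2+2] cycloaddition of two ketenes to a cyclobutane-1,3-dione.

Two bonds form, and each joins atoms of different molecules. C9-C5 forms between the chlorine-bearing carbon of the one molecule and the carbonyl carbon of the other. C3-C2 forms between the carbonyl carbon of the one molecule and the chlorine-bearing carbon of the other. C9-C3 drops to a single bond, and C2-C5 drops to a single bond. No bond breaks: each oxygen, chlorine and hydrogen stays on the carbon that holds it on the left. In the drawn product each carbonyl carbon stands between two chlorine-bearing carbons, and each chlorine-bearing carbon stands between two carbonyl carbons, so the two carbonyl groups face each other across the ring, and so do the two chlorines. C9 and C2 both carry a stereo mark in the drawn product, and each holds a hydrogen, a chlorine and two ring carbons.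

How far a bond has come means the share that it has made of its change in Wiberg bond order between the path's two ends; energies are electronic, at B3LYP-D3(BJ)/def2-SVP, in the gas phase, counted from the complex of the two partners. The barrier comes to 12.5 kcal/mol, the reaction energy to -28.5 kcal/mol. The saddle point in numbers: C9-C5 1.91 Å (bond order 0.44) and C3-C2 2.73 Å (bond order 0.12). At the saddle point the two forming bonds have come 31% of their way on the mean; its class, 68 steps computed alike, has a median of 39%, with eight of ten from 29% to 47%: this step lies inside that span. Halved at the median of their reaction energies, -27.8 kcal/mol, these steps show a median of 33% at the saddle points of the more downhill half and of 43% in the other half: in this class the bonds have come less far at the saddle points of the more downhill steps; this step is of the more downhill half. Three classes computed alike, in the order of their median reaction energies, each with that median and with the median of how far the bonds have come at its saddle points: 405 steps of the kind a 1,3-dipolar cycloaddition of a sulfine (a thiocarbonyl oxide) to an alkyne: -57.5 kcal/mol, 30%; this step's own class, 68 steps: -27.8 kcal/mol, 39%; 409 steps of the kind a retro-hetero-Diels-Alder loss of carbon dioxide from a 3,6-dihydro-2-pyranone to a diene: -0.4 kcal/mol, 53%. Of every 100 steps of this step's class 99 have the bond in C9-C5's place further along at the saddle point, 1 the one in C3-C2's place, and in 0 the two are level or no call can be made; in this step C9-C5 is the further along. At the more reliable ωB97M-V/def2-TZVP the median reaction energy for the 1,3-dipolar cycloaddition of a sulfine to an alkyne would be about -50 kcal/mol in place of -57.5 kcal/mol.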